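Straight off the drawing `C[C:1]#[N+:7][CH2-:3].C[C:2]1=[CH:8]C1>>C[C:1]1=[N:7][CH2:3][C@H:8]2C[C@@:2]12C`: C1 carries a methyl group and C3 is a methylene end, while C2 carries a methyl group and C8 one hydrogen. The step drawn here, read from left to right, is a 1,3-dipolar cycloaddition of a nitrile ylide to an alkene. On the left, the ylide `[CH2-:3][N+:7]#[C:1]C` is a chain of C1, N7 and C3, with a formal plus charge on N7 and a formal minus charge on C3. The alkene `C[C:2]1=[CH:8]C1` is a methylcyclopropene, a three-membered ring with one double bond. That double bond joins C2 and C8. On the right, `C[C:1]1=[N:7][CH2:3][C@H:8]2C[C@@:2]12C` is a single bicyclic molecule with no formal charges: a five-membered ring holding one nitrogen, fused to a three-membered ring. New on the product side are C1-C2 and C3-C8. No drawn bond breaks. C2-C8 drops to a single bond. Between C1 and N7 the drawing has a triple bond on the left and a double bond on the right. In the product C2 is bonded to four carbons: C1, C8, its methyl group and the ring methylene.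

The geometries come from B3LYP-D3(BJ)/def2-SVP and stay the same at both levels; each reaction energy is taken between the separate, relaxed molecules of the two sides; the energies are electronic, in the gas phase. From B3LYP/def2-SVP to B3LYP-D3(BJ)/def2-SVP this step's reaction energy goes from -88.4 kcal/mol to -95.6 kcal/mol: a shift of -7.2 kcal/mol. Among the 262 steps counted for this class, shifts run from -9.0 kcal/mol to -6.1 kcal/mol in eight cases of ten, with a median of -7.4 kcal/mol; among those counted, this step lies inside that span. With a further step of this class in hand, take 7.4 kcal/mol off its reaction energy at B3LYP/def2-SVP to estimate the one at B3LYP-D3(BJ)/def2-SVP, with a margin of 1.6 kcal/mol, that span's farthest reach from its median; that margin is on the change of level alone. For this step the rule yields -88.4 kcal/mol less 7.4 kcal/mol, that is -95.8 kcal/mol, where B3LYP-D3(BJ)/def2-SVP gives -95.6 kcal/mol, 0.2 kcal/mol away, inside the margin. B3LYP-D3(BJ)/def2-SVP puts this step's reaction energy too high: on the same geometries ωB97M-V/def2-TZVP gives -102.6 kcal/mol.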